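The bonds to be made and broken carry their atom labels in the reaction as drawn: `C[S@@:7](=[O:8])[S:9][CH2:2]c1cccc(F)c1>>C[S:7][OH:8].Fc1cccc([CH:2]=[S:9])c1`. The step drawn here, read from left to right, is a syn elimination of a thiosulfinate over five centres, giving a thiocarbonyl compound and a sulfenic acid. H2-O8 is the new bond, while H2-C2 and S9-S7 are the two that break. H2 passes from C2 to O8. C2-S9 rises to a double bond, and S7-O8 drops to a single bond. On the left stands one molecule, `C[S@@:7](=[O:8])[S:9][CH2:2]c1cccc(F)c1`. Its S7 carries a methyl group, a double bond to O8 and a single bond to S9, and it is drawn as a stereocentre. S9 links S7 to C2, a methylene carbon bearing H2, a second hydrogen and a phenyl ring with fluorine meta to C2. On the right stand two molecules. One is the sulfenic acid `C[S:7][OH:8]`, in which S7 bonds to a methyl carbon and to O8, and O8 carries the former H2. The other is the thiocarbonyl compound `Fc1cccc([CH:2]=[S:9])c1`, in which C2 bears one hydrogen and the fluorinated ring, and S9 has C2 as its one partner. At the transition state, the reacting atoms O8, S7, S9, C2 and H2 form a ring of five atoms. The geometries come from B3LYP-D3(BJ)/def2-SVP and stay the same at both levels; the energies are electronic, in the gas phase; each reaction energy is taken between the separate, relaxed molecules of the two sides. The reaction energy of this step is 17.4 kcal/mol at M06-2X/def2-TZVP, 19.2 kcal/mol at ωB97M-V/def2-TZVP; the shift is +1.8 kcal/mol. For this class (83 counted steps), the shift has a median of +1.5 kcal/mol, eight of ten from +0.9 kcal/mol to +2.0 kcal/mol; this step is among those counted and lies inside that span. With a further step of this class in hand, add 1.5 kcal/mol to the value at M06-2X/def2-TZVP, and the result estimates its reaction energy at ωB97M-V/def2-TZVP, allowing 0.6 kcal/mol, as far as that span reaches from the median; the margin tells how well the one level can stand in for the other in this class, not how accurate either is. This step by the rule: 17.4 kcal/mol plus 1.5 kcal/mol comes to 18.9 kcal/mol; the value computed at ωB97M-V/def2-TZVP is 19.2 kcal/mol; 0.3 kcal/mol apart, inside the margin.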